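`C[C:2](C)(C)[CH:6]([OH:4])[NH:1][C:9](N)=[O:3]`

The bonds C2-C9 and O3-H4 have to be made and the bonds C2-C6 and O4-H4 have to be broken in `C[C:2](C)(C)[CH:6]([OH:4])[NH:1][C:9](N)=[O:3]>>C[C:2](C)(C)[C:9](N)([OH:3])[NH:1][CH:6]=[O:4]`: what does this step do to its atoms, and where does its barrier stand among steps of its kind? In this step, as in every member of its class, a carbon-carbon bond forms, a hydrogen-oxygen bond forms, a carbon-carbon bond breaks, a hydrogen-oxygen bond breaks, a carbon-oxygen single bond becomes a double bond and a carbon-oxygen double bond becomes a single bond; the members are steps that start from one molecule, all from two public data sets and recomputed here. For the class it counts which bonds change and which of them share an atom, nothing else in the molecule; no member has more than 10 non-hydrogen atoms. The reactant is a urea with a substituted carbon on one of its nitrogens. C9 is the urea carbon: it holds O3 by a double bond, an amino group and N1. N1 bears one hydrogen and links C9 to C6. C6 is a saturated carbon with four different neighbours: N1, the hydroxyl oxygen O4, one hydrogen and C2. C2 is the quaternary carbon of a tert-butyl group, with three methyl groups on it, and H4 is the hydroxyl hydrogen on O4. Both the tert-butyl group and H4 change sides across N1: each leaves the C6 end and arrives at the C9 end. C6-O4 rises to a double bond and C9-O3 drops to a single bond. At the saddle point six of the seven named atoms form a ring, and the seventh lies outside it. The product is a formamide: C6 is now a formyl carbon, with O4 as its carbonyl oxygen, and C9 is a saturated carbon that bears the tert-butyl group, the new hydroxyl group O3-H4, the amino group and N1. Gas phase, electronic energies, barriers from the minimum at the reactant end of the path; the geometries come from B3LYP-D3(BJ)/def2-SVP. The barrier of this step: 89.7 kcal/mol at M06-2X/def2-TZVP; 89.3 kcal/mol at ωB97M-V/def2-TZVP; the move, -0.4 kcal/mol. Eight of ten of the 178 steps of its class computed alike show a move between -0.5 kcal/mol and +2.2 kcal/mol, with a median of +0.4 kcal/mol: this step lies inside that span. In the median the class hardly moves, by +0.4 kcal/mol: what matters is the allowance; for a next step of this class computed alike, add the class's median to its barrier at M06-2X/def2-TZVP and allow 1.8 kcal/mol either way for the barrier at ωB97M-V/def2-TZVP: it held in eight of ten or more of these steps. This step's own barriers, 89.7 kcal/mol at M06-2X/def2-TZVP and 89.3 kcal/mol at ωB97M-V/def2-TZVP, differ by 0.4 kcal/mol; the sum with the median, 90.1 kcal/mol, is 0.8 kcal/mol off, within the allowance; for this one step adding the median widens the miss. The 178 steps counted include this step.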